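Let us put the whole thing on the board and look at it unhurriedly: `c1(ccc2ccccc2c1)S(N1CCN(CC1)c1ncc(/[CH:8]=[CH:2]/C(=O)NO)s1)(=O)=O.[CH:4]1[CH:1]=[CH:3]C[CH:9]=1>>c1c2c(cc(S(=O)(=O)N3CCN(CC3)c3sc([C@@H:8]4[C@H:2]([C@H:3]5[CH:1]=[CH:4][C@@H:9]4C5)C(=O)NO)cn3)c1)cccc2`.

The forecaster's first thought was that the piperazine nitrogen would donate strongly through the thiazole ring into the alkene. The forecaster saw the structures, the changing bonds, the method and what was asked, but no number. The forecaster pictured a push-pull system between the hydroxamic acid carbonyl on C2 and the thiazole on C8. The forecaster reasoned that this conjugation would stabilise the reactant and raise the acceptor orbital. It reasoned that the alkene would then be less electrophilic than a simple acrylic carbonyl compound. The forecaster expected a further cost from giving up the planar conjugation between the thiazole and the alkene. On the other side of the ledger, the diene should be very reactive and pre-organised. It thought that electronic energy would leave out the entropy penalty. It reasoned that dispersion contact between the diene and the large substrate would lower the energy relative to the isolated molecules. The forecaster concluded with one figure for the barrier.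

Then the geometry. The forecaster expected both new bonds to lie near the typical forming distance. It reasoned that a carbonyl alone would favour early bonding at C8. The forecaster thought that the donor thiazole would damp the electrophilicity of C8. It reasoned that early bonding at C2 would leave developing charge or spin density at C8, and that the thiazole would stabilise it well. So the forecaster expected C2-C3 to be the shorter of the two and C8-C9 the longer.

Now we turn to the calculation. As drawn, the step is a Diels-Alder reaction. We read the drawing once more: C8-C9 and C2-C3 form, C2-C8 becomes a single bond, C9-C4 and C1-C3 drop to single bonds, and C4-C1 turns into a double bond.

The coordinates and energies were produced by OrbMol v2, which is a neural network potential. The potential approximates ωB97M-V/def2-TZVPD. A small network trained on related steps at the potential's target DFT level corrected geometries and energies alike. Gas-phase electronic energy is meant, measured from the separated molecules.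

How high is this step, then? The calculation assigns it a 12.9 kcal/mol barrier. The blind forecast of 15.0 kcal/mol for the barrier turned out 2.1 kcal/mol too high. For the overall change we write down a reaction energy that comes to -25.5 kcal/mol, between the separate, relaxed molecules of both sides. The barrier rests on a single initial conformer.

Now to the geometry, taking the product picture first. The product has C8-C9 measuring 1.57 Å in the path's last minimum and C2-C3 measuring 1.57 Å at the end of the path. The charges and the Wiberg bond orders were taken from GFN2-xTB. At the saddle point, the two new bonds show a C8-C9 bond order of 0.35 in the transition structure and a C2-C3 bond order of 0.29. The alkene carbons share a C2-C8 bond order of 1.39. Around the diene carbons we find a C9-C4 bond order of 1.44, a C4-C1 bond order of 1.41 and a C1-C3 bond order of 1.46.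

What remains on the board is the pair of lengths at the saddle point. In the optimised structure, C8-C9 at the saddle point, 2.14 Å, is shorter than C2-C3, 2.24 Å. The blind guess of 2.29 Å for C8-C9 at the saddle point turned out 0.15 Å too long. The forecast of 2.20 Å for C2-C3 came out 0.04 Å too short. The carbonyl group on the alkene lies under the diene (endo), and the other approach is not told here.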